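Take the bonds that have to be made and broken in `F[C@H:6]([CH:8]=[CH2:3])[C@@H:5](F)[CH:2]=[CH2:1]>>F/[CH:6]=[CH:8]\[CH2:3][CH2:1]/[CH:2]=[CH:5]\F`: C3-C1 has to form, and C6-C5 has to break. Now read the left side with me, atom by atom: a chain of six carbons, C3, C8, C6, C5, C2, C1, with a double bond at each end. C3 and C1 are the two terminal carbons, and C6 and C5 are the two middle carbons, each bearing one fluorine atom. So the new bond joins the two ends of the chain, and the broken bond is the one in its middle. The bonds in between change too. Compare the right side: C8-C6 rises to a double bond, C5-C2 rises to a double bond, C3-C8 drops to a single bond, and C2-C1 drops to a single bond. The new chain runs C6, C8, C3, C1, C2, C5, with a fluorine atom at each end. The step drawn here, read from left to right, is a Cope rearrangement.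

Three matters stay open: the height of the path, the place of the transition state on it, and the sequence of the two bond changes. Let us agree on the terms. Unless something else is named, an energy here is an electronic energy at B3LYP-D3(BJ)/def2-SVP in the gas phase and a barrier is counted from the minimum at the reactant end of the path. By bond order is meant the Wiberg bond order in the IAO basis, by charge the IAO charge.

Walk onto the path now. Keep your eyes on C3 and C1, and on C6 and C5. Once 25% of the stretch of the path in which the bonds change lies behind, the electronic energy at B3LYP-D3(BJ)/def2-SVP in the gas phase has come to 34.6 kcal/mol above the minimum at the reactant end of the path; C3-C1 measures 2.58 Å (bond order 0.08), C6-C5 measures 1.98 Å (0.67).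

How high does the path go? The calculation finds a barrier of 42.1 kcal/mol in electronic energy above the minimum at the reactant end of the path at B3LYP-D3(BJ)/def2-SVP in the gas phase. Beside that stands a barrier of 51.3 kcal/mol in electronic energy above the minimum at the reactant end of the path at ωB97M-V/def2-TZVP//B3LYP-D3(BJ)/def2-SVP in the gas phase. The six reacting atoms form a ring at that saddle point, and its shape is a boat: they lie roughly as in the boat form of cyclohexane, not as in its chair form.

Where does the transition state lie? The transition state lies at 49% of the stretch of the path in which the bonds change. How far have the two bonds changed there? The two forming and breaking bonds have made 48% of their change in bond order at the transition state, on average: by that measure (under 40% early, over 60% late) it is central; where it lies on the way, in per cent of the stretch, is another measure. Which of them has come further? At the transition state, C6-C5 is further along than C3-C1. And do C3-C1 and C6-C5 change together or one after the other? Along the path C3-C1 lags behind C6-C5. At what place on the stretch does each of them pass the middle of its change? C6-C5 has made half of its change by 40% of the stretch of the path in which the bonds change, and C3-C1 has made half of its change by 60% of that stretch. The path runs in one stage.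

Now go on along the path. Look again at C3-C1 and C6-C5. Once 77% of the stretch of the path in which the bonds change lies behind, the electronic energy at B3LYP-D3(BJ)/def2-SVP in the gas phase has come to 30.9 kcal/mol above the minimum at the reactant end of the path; C3-C1 measures 2.01 Å (bond order 0.72), C6-C5 measures 2.58 Å (0.07). The point at 77% of that stretch is not the path's end: its energy stands 33.1 kcal/mol above the minimum at the product end of the path. Overall you get a reaction energy that comes to -2.2 kcal/mol in electronic energy between the minima at the two ends of the path at B3LYP-D3(BJ)/def2-SVP in the gas phase.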